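`CC[C:9]#[N+:3][CH2-:7].CN(C)C(=O)C[C:1]#[CH:6]>>CC[C:9]1=[N:3][CH2:7][C:1](CC(=O)N(C)C)=[CH:6]1`

`[CH:9]#[N+:3][CH2-:7].CN(C)C(=O)C[C:1]#[CH:6]>>CN(C)C(=O)C[C:1]1=[CH:6][CH:9]=[N:3][CH2:7]1`

Each of the two reactions drawn here, read from left to right, is a 1,3-dipolar cycloaddition of a nitrile ylide to an alkyne.

What stays the same in the ethyl member and the hydrogen member is the alkyne: a terminal triple bond between C1 and C6, with C6 bearing its hydrogen and C1 bearing a methylene link to a dimethylamide group. The other partner in each is a nitrile ylide, drawn with C9 triply bonded to N3, which carries the formal positive charge, and with N3 singly bonded to C7, a methylene end with the formal negative charge. Two bonds form in each reaction, C9-C6 and C7-C1, and none is drawn as breaking. The C1-C6 bond, triple in the alkyne, is a double bond in the product, and the carbon-nitrogen triple bond at N3 is drawn as a double bond there. The one group that is changed stands on C9: an ethyl group in the ethyl member, a hydrogen atom in the hydrogen member. C9 is thus itself an atom that takes on a new bond. Each product holds a five-membered ring with one nitrogen. Around that ring the atoms run C9, N3, C7, C1 and C6, and the side chain with the dimethylamide group stays on C1.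

For either member a barrier is the height above the separated molecules; the geometries come from the gas phase for both media; no lower barrier is named where the two lie within 1.0 kcal/mol; all barriers here are electronic energies from one level, B3LYP-D3(BJ)/def2-SVP.

The barriers in the gas phase are 3.5 kcal/mol for the ethyl member and 4.7 kcal/mol for the hydrogen member; the ethyl member's is the lower by 1.2 kcal/mol.

The ethyl member's barrier stands at 5.0 kcal/mol and the hydrogen member's at 6.6 kcal/mol in a conductor-like polarizable continuum model of toluene: the ethyl member has the lower barrier, by 1.6 kcal/mol.

The ethyl member's barrier moves by +1.5 kcal/mol from the gas phase to the conductor-like model of toluene, the hydrogen member's by +1.9 kcal/mol; taken as the hydrogen member's barrier less the ethyl member's, the gap is +1.2 kcal/mol in the gas phase and +1.6 kcal/mol in the conductor-like model of toluene, a move of 0.4 kcal/mol.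

Taking the counted pairs of the class together, 260 pairs of 262 reactions, 1.0 kcal/mol is the median size of a barrier's move and 0.2 kcal/mol that of a gap's; eight of ten gaps move by 0.4 kcal/mol or less; 177 of the pairs have a gap that is called in the gas phase: in the conductor-like model of toluene the order is kept in 168 of these, turned round in none and too close to call in 9; this pair is one of those counted.

If a further pair of this class is in question, carry the gap over from the gas phase to the conductor-like model of toluene unchanged and allow 0.4 kcal/mol, which covers eight cases of ten; against a gap's 0.2 kcal/mol, a barrier's own median move is 1.0 kcal/mol: twice as much or more; none of these numbers says how accurate the continuum model is.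

This pair's gap moves by 0.4 kcal/mol, within the allowance of 0.4 kcal/mol; and the order stands: the lower barrier is the ethyl member's in the gas phase and in the conductor-like model of toluene.

How often such an estimate holds was counted on some computed cases of the class; for further cases it may hold less often.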